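`C[CH:5]=[C:8]=O.COC[CH:6]=[O:4]`

C5 of the ketene `C[CH:5]=[C:8]=O` carries a methyl group and a hydrogen, and its neighbour C8 carries the ketene oxygen. C6 of the aldehyde `COC[CH:6]=[O:4]` carries a hydrogen and a methoxymethyl group, and its partner O4 is the carbonyl oxygen. In `C[CH:5]=[C:8]=O.COC[CH:6]=[O:4]>>COC[C@H:6]1[C@H:5](C)[C:8](=O)[O:4]1` C5-C6 forms and C8-O4 forms, C5-C8 drops to a single bond, and C6-O4 drops to a single bond. The product `COC[C@@H]1OC(=O)[C@H]1C` holds a ring of four atoms, three carbons and one oxygen, with the methyl group and the methoxymethyl group on neighbouring ring carbons.

That much is drawing. What is left to ask? One has to know how high the pass is, what its position on the path is, how the two new bonds share the work, and what shape the whole path has.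

The forecaster reasoned that O4 would be the nucleophile and that C8 would be the electrophile. The forecaster concluded that C8-O4 would change first and that C5-C6 would form only on the descent to the ring. The forecaster thought that the height of the barrier would come from two things: an aldehyde oxygen of modest nucleophilicity, and charge separation with nothing around to stabilize it. The forecaster judged that the transition state would lie central, between the separated partners and the ring. The forecaster pictured a path in two stages, with the formation of C5-C6 closing the ring in the second.

Each of these claims needs a number, and a number needs a yardstick. Barriers are counted from the complex of the two partners; unless something else is named they are given in electronic energy, in the gas phase, at B3LYP-D3(BJ)/def2-SVP. Bond orders are Wiberg bond orders in the IAO basis and charges are IAO charges.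

What has to be seen at the start of the stretch is how far apart the reacting atoms stand. 1% into the stretch of the path in which the bonds change, the electronic energy at B3LYP-D3(BJ)/def2-SVP in the gas phase stands at 10.2 kcal/mol above the complex of the two partners; C5-C6 is 2.73 Å long (bond order 0.04), C8-O4 is 2.27 Å long (0.08).

How high is the pass, by each of two methods? The calculation finds a barrier of 22.4 kcal/mol in electronic energy above the complex of the two partners at B3LYP-D3(BJ)/def2-SVP in the gas phase. Beside it, a second method gives a barrier of 25.4 kcal/mol in electronic energy above the complex of the two partners at ωB97M-V/def2-TZVP//B3LYP-D3(BJ)/def2-SVP in the gas phase. For the height, the blind forecast of 27.0 kcal/mol for the barrier in electronic energy above the complex of the two partners at B3LYP-D3(BJ)/def2-SVP in the gas phase lies 4.6 kcal/mol over the calculated value.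

Next comes position. Where along the stretch does the saddle point stand? The transition state comes at 35% of the stretch of the path in which the bonds change. The blind forecast that the transition state would be central does not hold: judged by how far the bond changes have come, the transition state is early.

Do the two bonds change at one pace, or one after the other? What has to be known is where each reaches the middle of its own change. C8-O4 reaches half of its change at 37% of the stretch of the path in which the bonds change. C5-C6 reaches half of its change at 46% of that stretch. The blind forecast that C8-O4 would change before C5-C6 along the path has the numbers leaning in its favour: they put C8-O4 ahead, though not by enough on every measure for a firm call.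

Further along, the question is how short the two new bonds have become and where the energy stands. 76% into the stretch of the path in which the bonds change, the electronic energy at B3LYP-D3(BJ)/def2-SVP in the gas phase stands at 2.6 kcal/mol above the complex of the two partners; C5-C6 is 1.85 Å long (bond order 0.82), C8-O4 is 1.41 Å long (0.92).

And the shape of the whole path? The blind forecast that the path would run in two stages does not hold: the path runs in one stage.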